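Exam question: follow the step `CN(C)[C:3]([O:7][CH2:4][C:6](C)=[CH2:8])=[S:5]>>CN(C)[C:3](=[O:7])[S:5][CH2:8][C:6](C)=[CH2:4]` along its path from the reactant end to the product end, and say where the transition state lies and how high it stands.

The ring in which the bonds change holds six atoms: S5, C3, O7, C4, C6 and C8. In the reactant `[CH2:8]=[C:6](C)[CH2:4][O:7][C:3](=[S:5])N(C)C`, C3 carries the dimethylamino group, is double-bonded to S5 and is single-bonded to O7. O7 is bonded to the methylene carbon C4, and C4 to C6, which bears a methyl group and is double-bonded to the methylene end C8. In the product `[CH2:4]=[C:6](C)[CH2:8][S:5][C:3](=[O:7])N(C)C`, C3 keeps the dimethylamino group, is double-bonded to O7 and is single-bonded to S5. S5 is bonded to C8, C8 to C6, and C6, still bearing its methyl group, is double-bonded to C4. The dimethylamino group and the methyl group stand outside the ring. O7, C3 and S5 make up one three-atom unit, and C4, C6 and C8 another; O7-C4 joins the two units in the reactant, S5-C8 in the product.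

S5-C8 forms and O7-C4 breaks in the same step. C3-O7 rises to a double bond and S5-C3 drops to a single bond; C4-C6 rises to a double bond and C6-C8 drops to a single bond. As drawn, from left to right, this step is a concerted [3,3] rearrangement of an O-allylic thiono compound to the S-allylic thiolo compound. At the saddle point the six atoms of the ring lie roughly as in the chair form of cyclohexane, not as in its boat form. The path has a single stage.

For all that comes now, energies are given in electronic energy at B3LYP-D3(BJ)/def2-SVP in the gas phase, unless something else is named, and a barrier is counted from the minimum at the reactant end of the path. Bond orders are Wiberg bond orders in the IAO basis.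

What lengths and bond orders do S5-C8 and O7-C4 have at a point on the climb? At 24% of the stretch of the path in which the bonds change the electronic energy at B3LYP-D3(BJ)/def2-SVP in the gas phase is 25.9 kcal/mol above the minimum at the reactant end of the path, with S5-C8 at 2.66 Å (bond order 0.19), O7-C4 at 1.77 Å (0.59).

Where does the transition state lie? The transition state lies at 34% of the stretch of the path in which the bonds change.

How far have the bond changes come there? Judged by how far the bond changes have come at the transition state, 41% on average (under 40% early, over 60% late), the transition state is central; the per cent of the stretch says where it lies on the way, which is another measure.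

What lengths and bond orders do S5-C8 and O7-C4 have at the saddle point? At 34% of the stretch of the path in which the bonds change the electronic energy at B3LYP-D3(BJ)/def2-SVP in the gas phase is 27.3 kcal/mol above the minimum at the reactant end of the path, with S5-C8 at 2.60 Å (bond order 0.29), O7-C4 at 1.90 Å (0.43).

How high does the transition state stand? The path has a barrier in electronic energy above the minimum at the reactant end of the path at B3LYP-D3(BJ)/def2-SVP in the gas phase that comes to 27.3 kcal/mol. Right beside it stands a barrier in electronic energy above the minimum at the reactant end of the path at ωB97M-V/def2-TZVP//B3LYP-D3(BJ)/def2-SVP in the gas phase that comes to 32.8 kcal/mol.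

What lengths and bond orders do S5-C8 and O7-C4 have on the other side of the transition state? At 76% of the stretch of the path in which the bonds change the electronic energy at B3LYP-D3(BJ)/def2-SVP in the gas phase is 14.7 kcal/mol above the minimum at the reactant end of the path, with S5-C8 at 2.22 Å (bond order 0.74), O7-C4 at 2.33 Å (0.07). The point at 76% of that stretch is not the path's end: its energy stands 20.7 kcal/mol above the minimum at the product end of the path. The step has a -6.0 kcal/mol reaction energy in electronic energy between the minima at the two ends of the path at B3LYP-D3(BJ)/def2-SVP in the gas phase.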